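`C1CC1[NH2+:7][BH3-:4].Fc1cccc([N:6]=[CH2:5])c1`

Start with what sits on the reacting atoms. N7 has a formal plus charge and carries a cyclopropyl group, the hydrogen H7, one further hydrogen and the boron B4. The cyclopropyl group is a three-membered carbon ring. B4 has a formal minus charge and carries H4 and two further hydrogens. In the other partner, N6 is double-bonded to C5, a methylene end, and N6 also carries a phenyl ring with a fluorine meta to the nitrogen.

Written out with labels, the step is `C1CC1[NH2+:7][BH3-:4].Fc1cccc([N:6]=[CH2:5])c1>>C1CC1[NH:7][BH2:4].Fc1cccc([NH:6][CH3:5])c1`.

As drawn, from left to right, this step is a transfer of two hydrogens from an amine borane to an imine.

Reading the two sides against each other: H7 leaves N7 for N6, and H4 leaves B4 for C5. H7-N6 and H4-C5 form, while H7-N7 and B4-H4 break. C5-N6 drops to a single bond. H7 and H4 start on neighbouring atoms, N7 and B4, and the atoms that take them up, N6 and C5, are neighbours too. On the right-hand side of the drawing, N7 and B4 carry no formal charge. Open so far: the height of the climb, the place of the transition state, and the order in which the bonds change.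

Two conventions for these notes, before any numbers. By bond order is meant the Wiberg bond order in the IAO basis, by charge the IAO charge. Unless something else is named, barriers are counted from the complex of the two partners and given in electronic energy, in the gas phase, at B3LYP-D3(BJ)/def2-SVP.

Now follow H7 and H4 from the reactant end. In the calculation, at 1% of the stretch of the path in which the bonds change, the electronic energy at B3LYP-D3(BJ)/def2-SVP in the gas phase is 8.6 kcal/mol above the complex of the two partners, with H7-N6 at 1.74 Å (bond order 0.11), H4-C5 at 2.05 Å (0.07), H7-N7 at 1.04 Å (0.78), B4-H4 at 1.24 Å (0.89).

Where does the transition state lie along that stretch? The transition state is reached at 46% of the stretch of the path in which the bonds change. For the climb to it the calculation finds a barrier that comes to 13.9 kcal/mol above the complex of the two partners, in electronic energy at B3LYP-D3(BJ)/def2-SVP in the gas phase. Beside that stands a barrier that comes to 19.5 kcal/mol above the complex of the two partners, in electronic energy at ωB97M-V/def2-TZVP//B3LYP-D3(BJ)/def2-SVP in the gas phase.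

How far have the four forming and breaking bonds moved in bond order at that point? At the transition state the four forming and breaking bonds stand, on average, at 34% of their change in bond order; under 40% counts as early and over 60% as late, so it is early; the per cent of the stretch measures something else, the place on the way.

Which of the two new bonds has come further there? At the transition state, H4-C5 is further along than H7-N6.

And the two bonds at H4, B4-H4 and H4-C5? At the transition state, B4-H4 and H4-C5 are about equally far along.

Do the two bonds at H7, H7-N6 and H7-N7, change together or one after the other? Along the path H7-N6 and H7-N7 change together. For this pair, H7-N6 reaches half of its change at 57% of the stretch of the path in which the bonds change, and H7-N7 reaches half of its change at 57% of that stretch.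

Then look at N6 and C5, the atoms that take up H7 and H4. On the computed path, at 75% of the stretch of the path in which the bonds change, the electronic energy at B3LYP-D3(BJ)/def2-SVP in the gas phase is 7.6 kcal/mol below the complex of the two partners, with H7-N6 at 1.03 Å (bond order 0.78), H4-C5 at 1.13 Å (0.81), H7-N7 at 1.67 Å (0.12), B4-H4 at 1.67 Å (0.14).

The point at 75% of that stretch is not the path's end: its energy stands 20.8 kcal/mol above the minimum at the product end of the path. The calculation gives a -28.4 kcal/mol reaction energy between the minima at the two ends of the path, in electronic energy at B3LYP-D3(BJ)/def2-SVP in the gas phase.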